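What the forecaster could see was the drawing and the list of bonds that change; what it could not see was any number from the calculation. The drawing is this: `C[C@H:1]1[CH:2]=[CH:4][CH2:7][O:3][S@@:6]1=O>>C/[CH:1]=[CH:2]\[CH:4]=[CH2:7].O=[S:6]=[O:3]`. The step drawn here, read from left to right, is a retro-hetero-Diels-Alder loss of sulfur dioxide from a sultine to a diene.

Read the left side atom by atom. The ring of `C[C@H:1]1[CH:2]=[CH:4][CH2:7][O:3][S@@:6]1=O` has six atoms: C1, C2, C4, C7, O3 and S6. C1 carries the methyl group and is bonded to C2 and S6. C2 and C4 share the ring double bond. C7 is a methylene joined to C4 and O3, and S6 also has an oxygen doubly bonded to it outside the ring. On the right stand `[CH2:7]=[CH:4]/[CH:2]=[CH:1]\C` and `O=[S:6]=[O:3]`. Two bonds break, C1-S6 and C7-O3. C1-C2 and C4-C7 rise to double bonds, C2-C4 drops to a single bond, and O3-S6 rises to a double bond.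

The forecaster reasoned that both breaking bonds were weak compared with ordinary carbon-carbon bonds. It expected the products to gain a conjugated diene and a second strong sulfur-oxygen double bond, along with a large entropy release. The forecaster concluded that these gains should keep the barrier down, and that entropy should help at the transition state. The forecaster reasoned that the methyl group on C1 should stabilize partial positive character at that carbon, and it expected C1-S6 to stretch accordingly. The forecaster reasoned that the ring must be substantially opened and the diene largely formed on the way over the top, so the transition state should lie late. It guessed a figure for the free energy barrier, and it guessed a length at the transition state for each breaking bond.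

Now to the calculation, one bond at a time. The optimised structure of the reactant has a C1-S6 distance of 1.87 Å at the reactant end of the path. Over the saddle point the calculation has a C1-S6 distance of 2.32 Å at the transition state. The forecast of 2.55 Å for C1-S6 is 0.23 Å longer than the calculated value.

The same walk along the carbon-oxygen bond begins with a C7-O3 distance of 1.43 Å at the reactant end of the path. At the top of the path stands a C7-O3 distance of 1.94 Å at the transition state. For the carbon-oxygen bond, the forecast of 2.05 Å for C7-O3 is 0.11 Å longer than the calculated value and counts as a hit.

The path runs in one stage, and the saddle point has a single imaginary frequency of 406i cm-1. Of the stretching of the two breaking bonds in the imaginary mode, C7-O3 makes up 76%.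

Lengths are one measure, and there is another. By bond order is meant the Wiberg bond order in the IAO basis, by charge the IAO charge, at B3LYP-D3(BJ)/def2-SVP. The bond order of C1-S6 at the transition state, 0.38, and that of C7-O3, 0.43, are about the same. Along the chain of four carbons the saddle point shows a bond order of 1.34 for C1-C2 at the transition state, a bond order of 1.39 for C4-C7 and a bond order of 1.48 for C2-C4. Between the ring oxygen and the sulfur it shows a bond order of 1.09 for O3-S6. The reactant carries -0.56 e on O3 at the reactant end of the path and 1.23 e on S6. The saddle point carries -0.68 e on O3 at the transition state and 1.24 e on S6.

How far along does all of this put the saddle point? The two breaking bonds have made 56% of their change in bond order on average. On the look of the transition state, the blind forecast that the transition state would be late does not hold: the transition state is central.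

That leaves the energy. Unless something else is named, an energy here is a free energy (harmonic, 1 M) at M06-2X/def2-TZVP on geometries from B3LYP-D3(BJ)/def2-SVP in the gas phase, and a barrier is counted from the minimum at the reactant end of the path. This step's numbers are for its endo transition state. The balance between the two ends comes first: the calculation has a reaction energy of 3.3 kcal/mol in free energy (harmonic, 1 M) between the minima at the two ends of the path at M06-2X/def2-TZVP//B3LYP-D3(BJ)/def2-SVP in the gas phase. Then comes the question of the medium. Going from the gas phase to the SMD (solvation model based on density) continuum model of acetonitrile at B3LYP-D3(BJ)/def2-SVP, in electronic energy, moves the barrier, counted from the reactant at its lowest located minimum, by 0.1 kcal/mol, which counts as about the same. Going from the gas phase to the SMD (solvation model based on density) continuum model of toluene at B3LYP-D3(BJ)/def2-SVP, in electronic energy, moves the barrier, counted from the reactant at its lowest located minimum, by 0.1 kcal/mol, which counts as about the same. Last comes the height of the climb itself, by five methods on the same structures. On the geometries optimised at B3LYP-D3(BJ)/def2-SVP, the saddle point's and those of the minima on both sides, the barrier in free energy (harmonic, 1 M) above the minimum at the reactant end of the path in the gas phase comes to 22.7 kcal/mol at B3LYP-D3(BJ)/def2-SVP, 22.5 kcal/mol at B3LYP/6-31G(d), 30.0 kcal/mol at M06-2X/6-311+G(d,p), 28.1 kcal/mol at PBE0-D3(BJ)/def2-SVP and 28.1 kcal/mol at M06-2X/def2-TZVP. The blind forecast of 22.0 kcal/mol for the barrier in free energy (harmonic, 1 M) above the minimum at the reactant end of the path at M06-2X/def2-TZVP//B3LYP-D3(BJ)/def2-SVP in the gas phase lies 6.1 kcal/mol under the calculated value.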